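A: The forecaster saw the two drawn structures, the list of changing bonds, the level and the medium. It saw no number from the calculation.

B: Then begin with the structures themselves.

A: The reactant is `C/[C:6](=[CH:1]\N)[CH:9](C)[C:5](N)=O`. C6 and C1 share a double bond, and C1 bears an amino group. C9 is bonded to C6 and carries a methyl group and the carboxamide carbon C5. The product is `C[C:6]1([C:5](N)=O)[CH:1](N)[CH:9]1C`, where C6, C1 and C9 make a three-membered ring.

B: Which bonds have to change?

A: C9-C1 forms, and that new bond makes the ring. C5-C6 forms and C9-C5 breaks, so the carboxamide group stands on C6 in the product. C6-C1 drops to a single bond. The reacting atoms form a ring of four atoms at the saddle point.

B: How did the forecaster reason toward a geometry?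

A: The forecaster pictured C5 bridging C9 and C6 at the saddle point. It reasoned that both contacts would be long and weak. The forecaster thought the product side should lie above the reactant side in energy, so it expected C5 a little closer to C6 than to C9.

B: And the look of the transition state?

A: The forecaster judged that a bridged arrangement would sit between the two bonding patterns, so it expected a central transition state.

B: What about the height?

A: The forecaster reasoned that a neutral closed-shell molecule would offer no cationic centre to support the bridge. It thought a carboxamide carbon should migrate poorly. The forecaster assumed the amino group on C1 would help C6 take up the incoming carbon only a little. From these points it expected a high barrier.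

B: Now the saddle point as the calculation has it. Where do the three bonds stand?

A: The calculation gives 1.88 Å for C9-C1 and 1.55 Å for C5-C6 and 1.63 Å for C9-C5 at the transition state.

B: Lengths alone say nothing of shares of change. What do bond orders mean here?

A: On the definitions: bond orders are Wiberg bond orders in the IAO basis and charges are IAO charges, at B3LYP-D3(BJ)/def2-SVP on the data set's geometries. For the migrating carbon, C5-C6 has made 85% of its change in bond order at the transition state, and C9-C5 has made 23% of its change in bond order.

B: And the ring closure?

A: For that bond, C9-C1 has made 54% of its change in bond order. Over the set, the three forming and breaking bonds have made 54% of their change in bond order on average.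

B: The former double bond?

A: The calculation gives a bond order of 1.19 for C6-C1.

B: Before any energy, state the convention.

A: For what comes next, the level is B3LYP-D3/TZVP in the gas phase and the energies are given in electronic energy, unless something else is named; a barrier is counted from the reactant as the data set optimised it on its own. The RGD1 data set gives the energies, at B3LYP-D3/TZVP; ours, on the set's geometries, are the bond orders and charges, at B3LYP-D3(BJ)/def2-SVP; the set assigned the saddle point to this reaction with a trained classifier, and it reports no path followed from it at a DFT level.

B: How high is the saddle point?

A: The calculation gives an 86.4 kcal/mol barrier in electronic energy at B3LYP-D3/TZVP in the gas phase (above the reactant as the data set optimised it on its own).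

B: And the two sides against each other?

A: The calculation gives a reaction energy of 11.2 kcal/mol in electronic energy at B3LYP-D3/TZVP in the gas phase (between the molecules of the two sides, each as the data set optimised it on its own). For the way back it gives a reverse barrier of 75.2 kcal/mol in electronic energy at B3LYP-D3/TZVP in the gas phase (above the product as the data set optimised it on its own).

B: Then the verdicts, one item at a time. The new bond to the carboxamide carbon?

A: On C5-C6: the blind forecast of 2.05 Å for C5-C6 at the transition state was 0.50 Å too long.

B: The bond it gives up?

A: On C9-C5: the forecast of 2.10 Å for C9-C5 was 0.47 Å too long.

B: The character of the saddle point?

A: On its position: the blind forecast that the transition state would be central holds: this is a central transition state.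

B: And the height?

A: On the barrier: the blind forecast of 68.0 kcal/mol for the barrier in electronic energy at B3LYP-D3/TZVP in the gas phase (above the reactant as the data set optimised it on its own) was 18.4 kcal/mol too low.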